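In `FC(F)(F)C(F)(F)[C:7]([CH2:6][O:3][CH:8]=[CH2:9])=[CH2:1]>>FC(F)(F)C(F)(F)[C:7](=[CH2:6])[CH2:1][CH2:9][CH:8]=[O:3]`, a pentafluoroethyl group sits on C7, the central carbon of the allyl unit, and every other position on the six reacting atoms carries hydrogen. The step drawn here, read from left to right, is a Claisen-type [3,3]-sigmatropic rearrangement of an allyl vinyl or allyl aryl ether, sulfide or amine.

The reactant, `[CH2:9]=[CH:8][O:3][CH2:6][C:7](=[CH2:1])C(F)(F)C(F)(F)F`, is an open-chain ether with no formal charge on any atom. Its oxygen, O3, joins two carbons: C6, a methylene carbon bonded to C7, and C8, a vinyl carbon bearing one hydrogen. C8 is doubly bonded to the terminal methylene carbon C9. C7 is doubly bonded to the terminal methylene carbon C1. The reacting atoms therefore make up a chain that runs from C1 through C7, C6, O3 and C8 to C9, and its two three-atom units, C1, C7, C6 and O3, C8, C9, are linked by the O3-C6 bond. The two carbons of the pentafluoroethyl group and their five fluorines lie outside this chain.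

The new carbon-carbon bond joins the two ends of the chain: C9-C1 forms, and O3-C6 breaks. In the unit that holds the oxygen, C8-O3 rises to a double bond and C9-C8 drops to a single bond. In the allyl unit, C6-C7 rises to a double bond and C7-C1 drops to a single bond. At the transition state the reacting atoms form a ring of six atoms, in a chair shape. The product, `[CH2:6]=[C:7]([CH2:1][CH2:9][CH:8]=[O:3])C(F)(F)C(F)(F)F`, is again open-chain; new in it are the aldehyde group at C8 and the terminal methylene carbon C6, and C7 still bears the pentafluoroethyl group.

Electronic energies in the gas phase, barriers from the reactant at its lowest located minimum; both levels on geometries from B3LYP-D3(BJ)/def2-SVP. The barrier of this step: 26.9 kcal/mol at B3LYP-D3(BJ)/def2-SVP; 25.9 kcal/mol at B3LYP-D3(BJ)/def2-TZVP; the move, -1.0 kcal/mol. Among the 2,091 steps of its class computed alike the median move is -1.3 kcal/mol; between -2.2 kcal/mol and -0.1 kcal/mol lie eight of ten: this step lies inside that span. In eight of ten or more of these steps the class's median, added to the barrier at B3LYP-D3(BJ)/def2-SVP, gave the barrier at B3LYP-D3(BJ)/def2-TZVP to within 1.2 kcal/mol: on a next step of the class computed alike allow for that much. For this step too the sum came within the allowance: 25.6 kcal/mol, 0.3 kcal/mol from its barrier at B3LYP-D3(BJ)/def2-TZVP.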